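`CC(C)/[CH:4]=[S+:6]/[O-:2].C[C:9](C1CC1)=[CH2:5]>>CC(C)[C@H:4]1[S:6][O:2][CH2:5][C@@:9]1(C)C1CC1`

`CC(C)/[CH:4]=[S+:6]/[O-:2].COC[C:9](C)=[CH2:5]>>COC[C@:9]1(C)[C@H:4](C(C)C)[S:6][O:2][CH2:5]1`

The two reactions drawn here belong to one class: read from left to right, each is a 1,3-dipolar cycloaddition of a sulfine (a thiocarbonyl oxide) to an alkene.

The cyclopropyl member and the methoxymethyl member differ in one group, the substituent on C9 of the alkene. In the cyclopropyl member it is a three-membered carbon ring joined through one of its carbons; in the methoxymethyl member it is a methylene linked to C9, whose oxygen carries a methyl group. The sulfine is the same in both: C4 bears an isopropyl group and one hydrogen and is double-bonded to S6, and S6 carries O2, with a formal positive charge on S6 and a formal negative charge on O2. In the alkene, C5 is a terminal methylene double-bonded to C9, and C9 also bears a methyl group. Two bonds form in both reactions: C4-C9 and O2-C5. No bond breaks as drawn: C4-S6 drops to a single bond, C9-C5 drops to a single bond, and the formal charges disappear. The varied group sits directly on C9, an atom that takes one of the new bonds. Each product is a neutral, saturated five-membered ring running through C4, S6, O2, C5 and C9. In it, C5 is a methylene bound to O2, and C9 is a quaternary carbon bearing the methyl group and the varied group.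

A gap is called only where it is larger than 1.0 kcal/mol; both kinds of energy are computed on one set of geometries, optimised at B3LYP-D3(BJ)/def2-SVP, with the harmonic frequencies from there; the barriers are given at B3LYP-D3(BJ)/def2-SVP, in the gas phase, all of them; a barrier means, for both members, the height above the separated molecules; a free energy here means 298.15 K and an ideal gas at 1 atm for every molecule; at the saddle point the two molecules move as one: of two molecules' translation and rotation only one molecule's is left, and the free energy counts that loss where the electronic energy does not.

In electronic energy the calculation gives 11.5 kcal/mol for the cyclopropyl member and 9.4 kcal/mol for the methoxymethyl member; the gap is 2.1 kcal/mol, and the lower barrier is the methoxymethyl member's.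

The barriers in free energy are 27.0 kcal/mol for the cyclopropyl member and 25.3 kcal/mol for the methoxymethyl member: the methoxymethyl member has the lower barrier, by 1.7 kcal/mol.

From electronic energy to free energy the cyclopropyl member's barrier moves by +15.5 kcal/mol and the methoxymethyl member's by +15.9 kcal/mol: the gap (the methoxymethyl member's barrier less the cyclopropyl member's) goes from -2.1 kcal/mol to -1.7 kcal/mol and so moves by 0.4 kcal/mol.

With 436 pairs of 356 reactions of this class counted, barriers move by 14.8 kcal/mol in the median, gaps by 0.4 kcal/mol, each taken without its sign; in eight of ten pairs the gap moves by 0.8 kcal/mol at most; counted over the 297 pairs whose gap is called in electronic energy: the same order in free energy in 245, the other order in none, too close to call in 52; this pair is one of those counted.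

If a further pair of this class is in question, the gap in free energy is estimated as the gap in electronic energy, plus or minus 0.8 kcal/mol in eight cases of ten; the barriers themselves move at least twice as far: 14.8 kcal/mol in the median against 0.4 kcal/mol; these numbers leave aside how near the harmonic treatment comes to the truth.

This pair's gap moves by 0.4 kcal/mol, within the allowance of 0.8 kcal/mol; and the order stands: the lower barrier is the methoxymethyl member's in electronic energy and in free energy.

How often such an estimate holds was counted on some computed cases of the class; for further cases it may hold less often.

The def2-SVP basis is too small for the bonds of oxidised sulfur. The electronic barriers are better taken from ωB97M-V/def2-TZVP, which on the same geometries gives 23.3 kcal/mol for the cyclopropyl member and 21.8 kcal/mol for the methoxymethyl member.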